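Look at what stands on the reacting atoms in `CCC(=O)c1ccc([C:3]#[N+:4][S-:5])cc1.Br[C:1]#[CH:9]>>CCC(=O)c1ccc(-[c:3]2[n:4][s:5][c:1](Br)[cH:9]2)cc1`. On the left, C3 carries a benzene ring, and the far end of that ring bears the ketone group. C3 is triple-bonded to N4, N4 is joined to S5, and the formal charges are plus on N4 and minus on S5. In the other partner, C1 bears the bromine, C9 bears a hydrogen, and a triple bond joins them. Which bonds must form? C3-C9 forms and S5-C1 forms. The product holds a five-membered ring with nitrogen and sulfur side by side.

As drawn, from left to right, this step is a 1,3-dipolar cycloaddition of a nitrile sulfide to an alkyne.

What would you predict from the structures alone? The forecaster judged this dipole to be high in energy and short-lived. It reasoned that the large, soft sulfur end should reach the bromine-bearing carbon of a small, electron-poor alkyne. The forecaster thought the remote ketone would help the orbital pairing slightly. The forecaster inferred a figure for the barrier from these points. It argued that two pi bonds should give way to two new single bonds. It also reasoned that a weakly bound dipole would be consumed and that an aromatic ring would be created. It expected the step to release energy on those counts.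

So how high is the barrier? Barriers are counted from the separated molecules; unless something else is named they are given in electronic energy, in the gas phase, at ωB97M-V/def2-TZVP//B3LYP-D3(BJ)/def2-SVP. The calculation gives a barrier in electronic energy above the separated molecules at ωB97M-V/def2-TZVP//B3LYP-D3(BJ)/def2-SVP in the gas phase that comes to 11.9 kcal/mol. The blind forecast of 14.0 kcal/mol for the barrier in electronic energy above the separated molecules at ωB97M-V/def2-TZVP//B3LYP-D3(BJ)/def2-SVP in the gas phase came out 2.1 kcal/mol too high.

Now ask where you start counting. Move the zero to the complex and you get a barrier in electronic energy above the complex of the two partners at ωB97M-V/def2-TZVP//B3LYP-D3(BJ)/def2-SVP in the gas phase that comes to 16.3 kcal/mol. And how far apart do the two zeros lie? Counted from the complex of the two partners the barrier in electronic energy at B3LYP-D3(BJ)/def2-SVP in the gas phase is 5.6 kcal/mol higher than counted from the separated molecules. One caution: in a basis of this size each partner borrows the other's basis functions once the two are close, which lowers the complex and the transition state by a few kcal/mol against the separated molecules (basis-set superposition).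

What happens when you change the method and keep the structures? Keeping the structures of the saddle point and of the minima on both sides as B3LYP-D3(BJ)/def2-SVP gave them, the barrier in electronic energy above the separated molecules in the gas phase is 8.1 kcal/mol at B3LYP-D3(BJ)/def2-SVP, 8.0 kcal/mol at B3LYP-D3(BJ)/6-31G(d), 13.7 kcal/mol at M06-2X/def2-TZVP, 12.0 kcal/mol at ωB97X-D/def2-SVP and 11.9 kcal/mol at ωB97M-V/def2-TZVP. Now take the shifts one at a time. Going from B3LYP-D3(BJ)/def2-SVP to B3LYP-D3(BJ)/6-31G(d)//B3LYP-D3(BJ)/def2-SVP, in electronic energy in the gas phase, moves the barrier, counted from the separated molecules, by 0.1 kcal/mol, which counts as about the same. Going from B3LYP-D3(BJ)/def2-SVP to M06-2X/def2-TZVP//B3LYP-D3(BJ)/def2-SVP, in electronic energy in the gas phase, raises the barrier, counted from the separated molecules, by 5.6 kcal/mol. Going from B3LYP-D3(BJ)/def2-SVP to ωB97X-D/def2-SVP//B3LYP-D3(BJ)/def2-SVP, in electronic energy in the gas phase, raises the barrier, counted from the separated molecules, by 3.8 kcal/mol.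

Where does the step lead? The path has a reaction energy of -79.0 kcal/mol in electronic energy between the minima at the two ends of the path at B3LYP-D3(BJ)/def2-SVP in the gas phase. It also has a reaction energy of -86.9 kcal/mol in electronic energy between the minima at the two ends of the path at ωB97M-V/def2-TZVP//B3LYP-D3(BJ)/def2-SVP in the gas phase. The step has a reaction energy of -91.4 kcal/mol in electronic energy between the separate, relaxed molecules of the two sides at ωB97M-V/def2-TZVP//B3LYP-D3(BJ)/def2-SVP in the gas phase. The blind forecast of -70.0 kcal/mol for the reaction energy in electronic energy between the separate, relaxed molecules of the two sides at ωB97M-V/def2-TZVP//B3LYP-D3(BJ)/def2-SVP in the gas phase came out 21.4 kcal/mol too high.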